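Let us begin with the ring of atoms in which the bonds change, and put the step on the board: `O=S(=O)(c1ccccc1)[N:4]=[N+:5]=[N-:9].[CH2:7]=[CH2:6]>>O=S(=O)(c1ccccc1)[N:4]1[N:5]=[N:9][CH2:6][CH2:7]1`. At the saddle point the reacting atoms N4, N5, N9, C6 and C7 form a ring of five atoms. The step drawn here, read from left to right, is a 1,3-dipolar cycloaddition of an azide to an alkene. Reading the drawing, we see that N4 carries the phenylsulfonyl group, N5 stands in the middle of the nitrogen chain, and N9 is the terminal atom of that chain. C7 and C6 are the two carbons of ethene. Two bonds form, N4-C7 and N9-C6. C7-C6 drops to a single bond, and N4-N5 drops to a single bond as well.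

We locate the saddle point and the minima on both sides at B3LYP-D3(BJ)/def2-SVP, and every other level we look at is a single point on those optimised structures. Two questions stand open on the board. How high is this saddle point at the level of its own geometry? And what does each of the other levels give for the barrier and for the reaction energy?

The setting, unless another is named: electronic energy, B3LYP-D3(BJ)/def2-SVP, the gas phase, with a barrier measured from the separated molecules. Here the calculation arrives at a 13.0 kcal/mol barrier above the separated molecules, in electronic energy at B3LYP-D3(BJ)/def2-SVP in the gas phase. For the whole step we write down a reaction energy that comes to -28.6 kcal/mol between the separate, relaxed molecules of the two sides, in electronic energy at B3LYP-D3(BJ)/def2-SVP in the gas phase.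

Now let us change the basis set and leave the rest of the level in place, which brings us to B3LYP-D3(BJ)/6-31G(d). The board now carries a 10.7 kcal/mol barrier above the separated molecules, in electronic energy at B3LYP-D3(BJ)/6-31G(d)//B3LYP-D3(BJ)/def2-SVP in the gas phase. Beside it we note a reaction energy that comes to -31.3 kcal/mol between the separate, relaxed molecules of the two sides, in electronic energy at B3LYP-D3(BJ)/6-31G(d)//B3LYP-D3(BJ)/def2-SVP in the gas phase. In electronic energy in the gas phase, the change from B3LYP-D3(BJ)/def2-SVP to B3LYP-D3(BJ)/6-31G(d)//B3LYP-D3(BJ)/def2-SVP lowers the barrier, counted from the separated molecules, by 2.3 kcal/mol.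

Staying with that basis set, we turn to B3LYP/6-31G(d). This entry on the board is a 17.2 kcal/mol barrier above the separated molecules, in electronic energy at B3LYP/6-31G(d)//B3LYP-D3(BJ)/def2-SVP in the gas phase. The step as a whole comes with a reaction energy that comes to -25.1 kcal/mol between the separate, relaxed molecules of the two sides, in electronic energy at B3LYP/6-31G(d)//B3LYP-D3(BJ)/def2-SVP in the gas phase. In electronic energy in the gas phase, the change from B3LYP-D3(BJ)/def2-SVP to B3LYP/6-31G(d)//B3LYP-D3(BJ)/def2-SVP raises the barrier, counted from the separated molecules, by 4.2 kcal/mol.

A third level on that basis set is M06-2X/6-31G(d). Our saddle point now carries a 15.8 kcal/mol barrier above the separated molecules, in electronic energy at M06-2X/6-31G(d)//B3LYP-D3(BJ)/def2-SVP in the gas phase. Under it we write a reaction energy that comes to -36.7 kcal/mol between the separate, relaxed molecules of the two sides, in electronic energy at M06-2X/6-31G(d)//B3LYP-D3(BJ)/def2-SVP in the gas phase. In electronic energy in the gas phase, the change from B3LYP-D3(BJ)/def2-SVP to M06-2X/6-31G(d)//B3LYP-D3(BJ)/def2-SVP raises the barrier, counted from the separated molecules, by 2.8 kcal/mol.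

Two levels remain, and they share a basis set: PBE0-D3(BJ)/def2-TZVP and ωB97M-V/def2-TZVP. Taking them in that order, we write down a 15.1 kcal/mol barrier above the separated molecules, in electronic energy at PBE0-D3(BJ)/def2-TZVP//B3LYP-D3(BJ)/def2-SVP in the gas phase. Next to it goes a reaction energy that comes to -32.1 kcal/mol between the separate, relaxed molecules of the two sides, in electronic energy at PBE0-D3(BJ)/def2-TZVP//B3LYP-D3(BJ)/def2-SVP in the gas phase. In electronic energy in the gas phase, the change from B3LYP-D3(BJ)/def2-SVP to PBE0-D3(BJ)/def2-TZVP//B3LYP-D3(BJ)/def2-SVP raises the barrier, counted from the separated molecules, by 2.1 kcal/mol.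

The last line on the board has an 18.9 kcal/mol barrier above the separated molecules, in electronic energy at ωB97M-V/def2-TZVP//B3LYP-D3(BJ)/def2-SVP in the gas phase. Alongside it stands a reaction energy that comes to -31.3 kcal/mol between the separate, relaxed molecules of the two sides, in electronic energy at ωB97M-V/def2-TZVP//B3LYP-D3(BJ)/def2-SVP in the gas phase. In electronic energy in the gas phase, the change from B3LYP-D3(BJ)/def2-SVP to ωB97M-V/def2-TZVP//B3LYP-D3(BJ)/def2-SVP raises the barrier, counted from the separated molecules, by 5.9 kcal/mol.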